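`O=[C:7]=[C:2](Cl)Cl.C[C:8]#[C:1]Cc1ccccc1`

Find the two bonds you have to make, C2-C1 and C7-C8, in this reaction: `O=[C:7]=[C:2](Cl)Cl.C[C:8]#[C:1]Cc1ccccc1>>C[C:8]1=[C:1](Cc2ccccc2)[C:2](Cl)(Cl)[C:7]1=O`. As drawn, from left to right, this step is a [2+2] cycloaddition of a ketene with an alkyne to a cyclobutenone.

What do you have on the left? Two molecules. The ketene `O=[C:7]=[C:2](Cl)Cl` is a short chain capped by oxygen: C7 carries one double bond to oxygen and a second double bond to C2, and C2 carries two chlorine atoms. The alkyne `C[C:8]#[C:1]Cc1ccccc1` has its triple bond between C8 and C1. What sits on those two carbons? C8 bears a methyl group, and C1 bears a benzyl group, a methylene linked to a phenyl ring.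

And on the right? One molecule, the cyclobutenone `C[C:8]1=[C:1](Cc2ccccc2)[C:2](Cl)(Cl)[C:7]1=O`. It contains a four-membered ring. Where do the ring atoms come from? Two come from each partner: C2 and C7 from the ketene, C8 and C1 from the alkyne.

Which bonds are new, then? C2-C1 joins the carbon with the two chlorine atoms to the carbon with the benzyl group. C7-C8 joins the carbonyl carbon to the carbon with the methyl group. And which bonds are gone? No pair of bonded atoms comes apart outright; what you lose is one bond from each multiple bond. C2-C7 drops to a single bond. C8-C1, triple on the left, stands as a double bond on the right.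

One set of geometries, optimised at B3LYP-D3(BJ)/def2-SVP, serves both levels; by reaction energy is meant the difference between the separate, relaxed molecules of the two sides; all energies are electronic energies in the gas phase. This step's reaction energy is -56.2 kcal/mol at M06-2X/def2-TZVP and -60.7 kcal/mol at ωB97M-V/def2-TZVP, a shift of -4.5 kcal/mol. For this class (108 counted steps), the shift has its median at -3.8 kcal/mol; -4.7 kcal/mol to -2.8 kcal/mol holds eight of ten; this step is among those counted and lies inside that span. For a further step in this class, the estimate of the reaction energy at ωB97M-V/def2-TZVP is the value at M06-2X/def2-TZVP less 3.8 kcal/mol, allowing 1.0 kcal/mol (how far that span reaches from its median); the margin is on the shift between the two levels alone, not on how accurate either level is. Worked on this step, -56.2 kcal/mol less 3.8 kcal/mol makes -60.0 kcal/mol; the value computed at ωB97M-V/def2-TZVP is -60.7 kcal/mol, a gap of 0.7 kcal/mol, inside the margin; the rule aside, 4.5 kcal/mol separates the value at M06-2X/def2-TZVP from the value at ωB97M-V/def2-TZVP.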